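`C/[N:5]=[C:2](\C)[O:9][c:7]1ccccc1C(=O)C(F)(F)F`

What has to happen to C7-N5 and C7-O9 in `C/[N:5]=[C:2](\C)[O:9][c:7]1ccccc1C(=O)C(F)(F)F>>C[N:5]([C:2](C)=[O:9])[c:7]1ccccc1C(=O)C(F)(F)F`?

The step drawn here, read from left to right, is a Chapman rearrangement. C7-N5 forms and C7-O9 breaks: C7, a carbon of the benzene ring, passes from O9 to N5, two atoms that are both bonded to C2. The reactant is an aryl imidate. In it, C2 carries a methyl group, a double bond to N5 and a single bond to O9. N5 carries a methyl group of its own, and O9 links C2 to the ring at C7. C7 has two ring neighbours: one bears a hydrogen, and the other bears a trifluoroacetyl group, a ketone carbonyl joined to a trifluoromethyl group. The product is an amide and an isomer of the reactant, and each of the two molecules is neutral as drawn. O9-C2 rises to a double bond, which leaves O9 bonded to C2 alone. C2-N5 drops to a single bond. N5 in the product holds three single bonds: to its methyl group, to C2 and to the ring carbon C7.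

Every structure stays as optimised in the gas phase; a solvent model changes the energy alone; barriers are heights above the reactant at its lowest located minimum; all barriers rest on electronic energies from B3LYP-D3(BJ)/def2-SVP. From the gas phase to a conductor-like polarizable continuum model of toluene this step's barrier goes from 30.2 kcal/mol to 29.0 kcal/mol: a change of -1.2 kcal/mol. Taking the 151 counted steps of the class together, the barrier shifts by a median of -1.1 kcal/mol, in eight of ten steps by -1.9 kcal/mol to -0.6 kcal/mol; this step belongs to those counted and lies within that span. Turning to a further step of this class, to get the barrier in the conductor-like model of toluene, take 1.1 kcal/mol off the one in the gas phase, the margin being 0.8 kcal/mol (so far does the span reach from its median); such a margin leaves the continuum model's own error aside; with 0.8 kcal/mol of margin on 1.1 kcal/mol, eight cases of ten share the sign of the shift, while its size runs from -1.9 kcal/mol to -0.6 kcal/mol. Carried out on this step, the rule gives 30.2 kcal/mol less 1.1 kcal/mol, that is 29.1 kcal/mol; in the conductor-like model of toluene the calculation finds 29.0 kcal/mol; the two lie 0.1 kcal/mol apart, inside the margin; had nothing been taken off, 1.2 kcal/mol would lie between the two.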